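Here is the step as drawn: `c1(=O)c(C(O)=O)cn(c2c(c(c(F)cc21)N1C[C@H]2NCCC[C@H]2C1)[C:3]#[CH:4])C1CC1.[N:2](=[N+:7]=[N-:8])C1CCCCC1>>c1(c(-[c:3]2[n:8][n:7][n:2]([cH:4]2)C2CCCCC2)c2c(cc1F)c(c(cn2C1CC1)C(=O)O)=O)N1C[C@@H]2CCCN[C@@H]2C1`. The forecaster thought that this alkyne would not be strongly activated. The forecaster was given the drawings, the changing bonds, the method and the questions, but no number.

I read the drawing myself before going on. C3 and C4 are the two alkyne carbons. C4 carries the hydrogen, and C3 is bonded to the ring system. In the azide, N2 carries the cyclohexyl group, N7 is the central nitrogen and N8 is the terminal one. Two bonds form: C4-N2 and C3-N8. The product carries a new five-membered ring.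

This is a cycloaddition of an azide to a terminal alkyne that gives the 1,4-triazole.

Now I follow the forecaster's argument, one step at a time. The forecaster judged that the aryl group would be electron-poor. It reasoned, mistakenly, that the groups on both sides of that ring position should twist the aryl group out of conjugation with the triple bond, whose cylindrical π system in fact overlaps with the ring at any angle of twist. On that premise, it expected little electronic help at the alkyne. The forecaster expected the cyclohexyl azide to behave like a simple alkyl azide. It reasoned that the barrier should come from bending both the azide and the alkyne. It argued that the large substrate should hold the azide in contact, and that some of that contact should persist at the transition state. For the new bonds, it expected some asynchrony. It expected C4 to come closer to N2 than C3 comes to N8, since the terminal carbon should approach more easily and the aryl-bearing C3 should bond to N8 less readily.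

That is the whole forecast. I take the energy next.

Both geometries and energies were taken from a neural network potential, OrbMol v2. The potential was built to copy ωB97M-V with def2-TZVPD. Energies and geometries both carry a correction from a small network trained on like steps at the potential's target DFT level. Now for energies: gas-phase electronic energy is meant, counted from the partners' complex. The climb comes out as a 24.3 kcal/mol barrier. The blind forecast of 23.0 kcal/mol for the barrier turned out 1.3 kcal/mol too low. For the whole step I note a reaction energy that comes to -69.5 kcal/mol from the first minimum to the last. The start is one located arrangement of the partners, in one conformer, which need not be the lowest.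

I turn to the bonds. Wiberg bond orders and charges are those of GFN2-xTB. Inside the partners, the computation gives a C4-C3 bond order of 2.52 at the saddle, an N2-N7 bond order of 1.47 and an N7-N8 bond order of 2.07. The two forming bonds stand at a C4-N2 bond order of 0.27 and a C3-N8 bond order of 0.24.

Now the lengths, one bond at a time. For scale I take C4-N2 measuring 1.35 Å in the path's last minimum and C3-N8 measuring 1.36 Å at the end of the path. Against that I set C4-N2 measuring 2.12 Å at the transition state. The guess of 2.09 Å for C4-N2 came out 0.03 Å too short. At the other alkyne carbon I read C3-N8 measuring 2.18 Å at the saddle point. The forecast of 2.22 Å for C3-N8 came out 0.04 Å too long.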